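What happens, bond by bond, when these two molecules meet?

Start with the drawing, because much of the answer stands there: `Br[C:6]#[N+:2][O-:7].c1cc([C:1]2=[CH:8]CCC2)ccn1>>Br[C:6]1=[N:2][O:7][C@@H:8]2CCC[C@:1]12c1ccncc1`. Partner A is `[O-:7][N+:2]#[C:6]Br`, which bears N2, C6 and O7, and partner B is `[CH:8]1=[C:1](c2ccncc2)CCC1`, which bears C1 and C8. In partner A, bromine sits on C6, C6 is triply bonded to N2, and N2 carries O7. Partner B is a five-membered carbon ring with the double bond C1-C8; C1 bears a pyridine ring, and C8 bears a single hydrogen.

The step drawn here, read from left to right, is a 1,3-dipolar cycloaddition of a nitrile oxide to an alkene.

Now compare the two sides. Two bonds form, C6-C1 and O7-C8, and no bond is drawn as breaking. In the product, C1-C8 is a single bond and C6-N2 a double bond. A ring of five atoms has closed, running through C6, N2, O7, C8 and C1. Bromine stays on C6 and the pyridine ring on C1, which now has four carbon neighbours.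

That leaves several open questions. How long are the new contacts at the saddle point? How far has each bond come there? Which partner gives electrons? What does bending each partner into shape cost, how high is the climb, and where does the step end?

Take the geometry to begin with. The optimised saddle point has 2.30 Å for C6-C1 and 2.33 Å for O7-C8 at the transition state. The product end of the path has a C6-C1 distance of 1.52 Å at the product end of the path and an O7-C8 distance of 1.45 Å.

To see how far the bonding has come, we need a convention: the charges are IAO charges and the bond orders are of Wiberg's kind, in the IAO basis, at B3LYP-D3(BJ)/def2-SVP. With that settled, the bond order of C6-C1 at the transition state, 0.23, and that of O7-C8, 0.21, are about the same. The bonds already present in the partners stand at a C6-N2 bond order of 2.08 at the transition state, a C1-C8 bond order of 1.54 and an O7-N2 bond order of 1.39. Averaging over the new bonds places the saddle point on the path: the two forming bonds have made 24% of their change in bond order on average. In the calculation, this is an early transition state. Along the whole route, the path has a single stage.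

Which way do the electrons go? Partner B has given up 0.07 e of charge at the transition state, and partner A has taken up 0.07 e of charge at the transition state.

How high is the climb, then? Here the level is ωB97X-D/def2-TZVP//B3LYP-D3(BJ)/def2-SVP in the gas phase, energies are told in electronic energy and a barrier is measured from the complex of the two partners, save where something else is named. The calculation gives a 16.2 kcal/mol barrier at ωB97X-D/def2-TZVP//B3LYP-D3(BJ)/def2-SVP in the gas phase, in electronic energy, above the complex of the two partners.

What does the bending cost each partner? The electronic distortion energy of partner A at B3LYP-D3(BJ)/def2-SVP in the gas phase, 16.4 kcal/mol, is larger than that of partner B, 3.8 kcal/mol. The full balance for the two partners reads like this: the 16.4 kcal/mol of electronic energy to distort partner A, the 3.8 kcal/mol of electronic energy to distort partner B and the electronic interaction energy of -17.0 kcal/mol between them add up to the barrier of 3.2 kcal/mol in electronic energy above the separated molecules at B3LYP-D3(BJ)/def2-SVP in the gas phase.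

Where does the step end? The path closes with a -46.8 kcal/mol reaction energy at ωB97X-D/def2-TZVP//B3LYP-D3(BJ)/def2-SVP in the gas phase, in electronic energy, between the minima at the two ends of the path.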